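`CS(Nc1ccc(cc1)C(=O)N(c1[c:8]c(cc(c1OC)C(C)(C)C)N1C(NC(=O)CC1)=O)C[CH:1]=[CH2:9])(=O)=O`

The bonds to account for are C9-C8 and C9-C1, in the step drawn as `CS(Nc1ccc(cc1)C(=O)N(c1[c:8]c(cc(c1OC)C(C)(C)C)N1C(NC(=O)CC1)=O)C[CH:1]=[CH2:9])(=O)=O>>c1(c(c2[c:8]([CH2:9][CH:1]CN2C(c2ccc(NS(C)(=O)=O)cc2)=O)c(c1)N1CCC(=O)NC1=O)OC)C(C)(C)C`. C9-C8 is the new bond, C9-C1 falls to a single bond, and the drawing shows no bond that breaks. The drawing shows an attack of an aryl radical on an allyl group that closes a six-membered ring.

C8 is the ring carbon with the open valence in the reactant. One neighbour of C8 bears the amide nitrogen, and the other bears a nitrogen of the ring with two carbonyl groups. C9 is the terminal methylene of the allyl group. C1 is the inner alkene carbon, linked through a methylene to the amide nitrogen, which also carries a benzoyl group with a methanesulfonamide substituent. The ring carbon next to the one bearing the amide nitrogen holds a methoxy group, and a tert-butyl group stands beside that. In the product, the open valence sits on C1.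

The drawing leaves the distances and energies open. How far apart are C9 and C8 in the transition state, and how much has C9-C1 changed there? The reactant has a C9-C1 separation of 1.32 Å at the start of the path. The calculation places C9-C8 measuring 2.42 Å in the transition structure, beside C9-C1 measuring 1.34 Å at the transition state. For the new ring, the optimised structure shows a C9-C8 separation of 1.51 Å in the path's last minimum, with C9-C1 measuring 1.49 Å at the path's product end.

How high does the barrier lie, and where does the step finish in energy? For the energies, counting starts at the reactant-side minimum, in gas-phase free energy (low modes treated after Grimme, at 298 K and 1 atm). OrbMol v2 (a neural network potential) provided the energies and geometries. This ring closure has a barrier that comes to 2.6 kcal/mol. Its balance is a reaction energy of -40.7 kcal/mol between the minima at either end. The barrier comes from one starting conformer. The potential mimics ωB97M-V in def2-TZVPD.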